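`[H]/N=[CH:8]\C.C[N:2](O)[C:9](=O)O`

In the ring of four atoms at the saddle point, C8, H8, C9 and N2, where the bonds of this step change, how high is the barrier, and what margin goes with it on a further step of its class? The reaction as drawn is `[H]/N=[CH:8]\C.C[N:2](O)[C:9](=O)O>>[H]/N=[C:8](\C)[N:2](C)O.O=[CH:9]O`. In this step, as in every member of its class, a carbon-hydrogen bond forms, a carbon-nitrogen bond forms, a carbon-hydrogen bond breaks and a carbon-nitrogen bond breaks; the members are steps that start from two molecules, all from a public data set and recomputed here. In the steps of one class the same bonds change and the same ones share an atom; the members have at most 9 non-hydrogen atoms. One reactant, `[H]/N=[CH:8]\C`, is an imine: C8 carries a methyl group and the hydrogen H8, and stands in a double bond to a nitrogen that bears one hydrogen. The other reactant, `C[N:2](O)[C:9](=O)O`, is a carbamic acid: N2 carries a methyl group, a hydroxyl group and C9, and C9 carries a carbonyl oxygen and a hydroxyl group of its own. The hydrogen H8 changes partner: C8-H8 breaks and C9-H8 forms. N2 changes partner too: N2-C9 breaks and N2-C8 forms. The new bond N2-C8 gives `[H]/N=[C:8](\C)[N:2](C)O`, in which C8 now bears N2 where it bore H8. The new bond C9-H8 gives formic acid, `O=[CH:9]O`, in which C9 now bears the former H8 where it bore N2. In this class two molecules meet at the saddle point; its barriers here are measured from the separated molecules, at B3LYP-D3(BJ)/def2-SVP, on that level's own geometries and harmonic frequencies, each gas ideal at 1 atm, 298.15 K. Three terms lead from the electronic barrier to the free energy of activation: zero-point energy, thermal enthalpy, and minus the temperature times the entropy, each as a change. In electronic energy the barrier is 68.4 kcal/mol, in free energy 80.4 kcal/mol: this step's correction comes to +12.0 kcal/mol. The entropy term alone comes to +14.3 kcal/mol: at the saddle point two molecules move as one unit, and free motion has turned into vibration. Among 60 steps of this class the correction runs from +8.1 kcal/mol to +12.3 kcal/mol in four cases of five, with +11.3 kcal/mol as its median; the step told here lies inside that range. A margin of 3.2 kcal/mol around the electronic barrier plus 11.3 kcal/mol took in at least four in five of these steps: keep it for a further step. The rule's answer for this step is 79.7 kcal/mol, the calculated barrier 80.4 kcal/mol; they part by 0.7 kcal/mol: inside the margin.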